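`CC(C)/[CH:8]=[S+:2]/[O-:1].c1cc([CH:9]=[CH2:3])co1>>CC(C)[C@H:8]1[S:2][O:1][CH2:3][C@@H:9]1c1ccoc1`

`CC(C)/[CH:8]=[S+:2]/[O-:1].CN(C)C(=O)[CH:9]=[CH2:3]>>CC(C)[C@@H:8]1[S:2][O:1][CH2:3][C@H:9]1C(=O)N(C)C`

One class holds both reactions shown: taken from left to right as drawn, either one is a 1,3-dipolar cycloaddition of a sulfine (a thiocarbonyl oxide) to an alkene.

Both reactions have the same sulfine on the left-hand side, with an isopropyl group on C8, a double bond C8-S2, and O1 bonded to S2; S2 carries a positive formal charge and O1 a negative one. Beside it stands an alkene, with a double bond C9-C3 and C3 as its methylene end. The right-hand side of each reaction is one neutral molecule holding a ring of five atoms, in the sequence C8, S2, O1, C3, C9 and back to C8. In both reactions the right-hand side has two bonds that the left-hand side has not: C8-C9 forms, and O1-C3 forms. C8-S2 drops to a single bond, and C9-C3 drops to a single bond. The formal charges are gone from the right-hand side. The one group that is changed stands on C9. In the 3-furyl member it is the 3-furyl group, a furan ring; in the dimethylcarbamoyl member it is the dimethylcarbamoyl group, joined through its carbonyl carbon. On either side the group sits directly on C9, an atom whose bonds change: an alkene carbon on the left-hand side, a ring carbon bonded to C8 and C3 on the right-hand side.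

Structures are not part of the comparison: reactants and products are those optimised at B3LYP-D3(BJ)/def2-SVP for both levels; only the level changes; the reaction energies stay electronic and in the gas phase; reaction energies are ranked with their signs, the more negative being the lower, and not ranked at 1.0 kcal/mol or less apart; either member's reaction energy is a difference between the separate, relaxed molecules of the two sides: right-hand side less left-hand side.

The reaction energies at B3LYP/def2-SVP are -31.6 kcal/mol (the 3-furyl member) and -35.5 kcal/mol (the dimethylcarbamoyl member): the dimethylcarbamoyl member is lower in reaction energy by 3.9 kcal/mol.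

At B3LYP-D3(BJ)/def2-SVP the 3-furyl member shows a reaction energy of -41.6 kcal/mol, the dimethylcarbamoyl member one of -45.3 kcal/mol; the difference comes to 3.7 kcal/mol, and the lower value belongs to the dimethylcarbamoyl member.

The difference, the dimethylcarbamoyl member's reaction energy less the 3-furyl member's, is itself a reaction energy: that of a formal exchange, the dimethylcarbamoyl member's reaction run forwards and the 3-furyl member's run backwards.

The step from B3LYP/def2-SVP to B3LYP-D3(BJ)/def2-SVP changes the reaction energy of the 3-furyl member by -10.0 kcal/mol and that of the dimethylcarbamoyl member by -9.8 kcal/mol: the difference goes from -3.9 kcal/mol to -3.7 kcal/mol, a change of 0.2 kcal/mol.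

The count for this class covers 480 pairs built from 376 reactions: a reaction energy shifts by 9.4 kcal/mol in the median, a difference by 0.5 kcal/mol (sizes only); eight in ten differences change by 1.2 kcal/mol at most; a lower member can be named at B3LYP/def2-SVP in 372 pairs: at B3LYP-D3(BJ)/def2-SVP the same member is lower in 347, the other in none, and the call is too close in 25; this pair is part of that count.

Looking ahead to the next pair of this class, carry the difference at B3LYP/def2-SVP over unchanged; eight times out of ten the difference at B3LYP-D3(BJ)/def2-SVP lies within 1.2 kcal/mol of that; the lower member stays the lower in 347 of 372 pairs that can be ranked; one reaction energy alone shifts by 9.4 kcal/mol in the median, at least double the 0.5 kcal/mol of a difference; agreement between the two settings is counted; the accuracy of either level is a separate matter.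

Carried over unchanged, this pair's difference would be off by 0.2 kcal/mol, within the 1.2 kcal/mol allowed; the dimethylcarbamoyl member stays the lower member, at B3LYP/def2-SVP and at B3LYP-D3(BJ)/def2-SVP.

How often such an estimate holds was counted on some computed cases of the class; for further cases it may hold less often.

The def2-SVP basis is too small for the bonds of oxidised sulfur. The reaction energies are better taken from ωB97M-V/def2-TZVP, which on the same geometries gives -33.2 kcal/mol for the 3-furyl member and -36.6 kcal/mol for the dimethylcarbamoyl member.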